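`C=[C-:5]/[N+:8](=[N:7]/C)[CH3:4]`

Student: I have found a saddle point for a methyl shift, so how high is its barrier once I change the level of theory?

Tutor: Let us begin with the bonds. C4-C5 forms and C4-N8 breaks, and that is the whole of what the drawn structures ask for. Look at the reactant, `C=[C-:5]/[N+:8](=[N:7]/C)[CH3:4]`. The methyl carbon C4 sits on N8, which carries a formal positive charge and is double-bonded to N7. Next to N8 stands C5, a vinyl carbon with a formal negative charge. In the product, `C=[C:5](/[N:8]=[N:7]/C)[CH3:4]`, the methyl group has moved over to C5, both formal charges are gone, and N8 keeps its double bond to N7. C4 travels from one atom to its direct neighbour, so at the saddle point the reacting atoms C4, C5 and N8 form a ring of three atoms.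

The saddle point and the minima on both sides of it were optimised at B3LYP-D3(BJ)/def2-SVP in the gas phase. The other levels are single points on those same geometries. Two questions are open. What does the barrier do when the dispersion term is left out? And what does it do when we go over to ωB97M-V/def2-TZVP?

Before any energy we need a convention: barriers are counted from the minimum at the reactant end of the path; unless something else is named they are given in electronic energy, in the gas phase, at B3LYP-D3(BJ)/def2-SVP.

Take the shifts, one level after another. For the dispersion term the calculation gives a clear statement: at B3LYP-D3(BJ)/def2-SVP, in electronic energy, the D3(BJ) dispersion term moves the barrier, counted from the minimum at the reactant end of the path, by 0.3 kcal/mol, which counts as about the same. Then comes the other level, where the calculation finds that, set against B3LYP-D3(BJ)/def2-SVP, ωB97M-V/def2-TZVP//B3LYP-D3(BJ)/def2-SVP raises the barrier, counted from the minimum at the reactant end of the path, by 1.3 kcal/mol, both in electronic energy in the gas phase.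

Now you can place the barriers themselves side by side, keeping in mind that each number belongs to the level named with it. According to the calculation, the barrier in electronic energy above the minimum at the reactant end of the path in the gas phase, always with the saddle point and the minima on both sides as optimised at B3LYP-D3(BJ)/def2-SVP, comes to 38.4 kcal/mol at B3LYP-D3(BJ)/def2-SVP, 38.1 kcal/mol at B3LYP/def2-SVP and 39.7 kcal/mol at ωB97M-V/def2-TZVP.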